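`[H]/N=[C:3](/[N:7]=[CH:2]\C)[N:4](N)N`

This case rewards a close reading of the drawing before any number is consulted. C3 carries three nitrogens: a terminal imino nitrogen with its hydrogen, the chain nitrogen N7, and N4, which bears two amino groups of its own. N7 is the link to C2, a carbon that carries a methyl group and a hydrogen and stands doubly bonded to N7. The reaction as drawn is `[H]/N=[C:3](/[N:7]=[CH:2]\C)[N:4](N)N>>C[CH:2]([N:7]=[C:3]=N)[N:4](N)N`.

Comparing the two sides shows what the drawing demands. N4-C2 forms and N4-C3 breaks, so the nitrogen with its two amino groups passes from one carbon to the other across N7. C2-N7 drops to a single bond and C3-N7 rises to a double bond. C2 ends up with four single bonds, to the methyl group, the hydrogen, N7 and N4, while C3 stands between two nitrogens with a double bond to each. The reacting atoms C3, N7, C2 and N4 form a ring of four atoms at the transition state.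

From these structures alone, one would expect the attack of N4 to set the course of the step. The forecaster reasoned that N4 would be electron-rich and would attack the electrophilic imine carbon C2 before giving up its bond to C3. It reasoned that the path would pass through one transition state in two recognizable stages. The forecaster judged that the transition state would sit midway between reactant and product. The forecaster argued that the four-membered cyclic arrangement and an awkward angle of attack would raise the barrier, and that the nucleophilic character of N4 would lower it. It also guessed a figure for that barrier.

The calculation can now be followed along the path, and two conventions come first. Energies are given in electronic energy at B3LYP-D3(BJ)/def2-SVP in the gas phase, unless something else is named, and a barrier is counted from the minimum at the reactant end of the path. Likewise, by bond order is meant the Wiberg bond order in the IAO basis, by charge the IAO charge.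

The atoms to watch on the way up are N4 and its two carbon neighbours. 50% into the stretch of the path in which the bonds change, the electronic energy at B3LYP-D3(BJ)/def2-SVP in the gas phase stands at 49.1 kcal/mol above the minimum at the reactant end of the path; N4-C2 is 2.09 Å long (bond order 0.33), N4-C3 is 1.56 Å long (0.82).

Where, then, does the transition state lie on this stretch? The transition state lies at 55% of the stretch of the path in which the bonds change. As to its place between the two ends, the blind forecast that the transition state would be central does not hold: judged by how far the bond changes have come, the transition state is early.

The height of this saddle point is the next question. The saddle point carries a 50.2 kcal/mol barrier in electronic energy above the minimum at the reactant end of the path at B3LYP-D3(BJ)/def2-SVP in the gas phase. Beside it stands a 49.2 kcal/mol barrier in electronic energy above the minimum at the reactant end of the path at ωB97M-V/def2-TZVP//B3LYP-D3(BJ)/def2-SVP in the gas phase. On the height itself, the blind forecast of 34.0 kcal/mol for the barrier in electronic energy above the minimum at the reactant end of the path at B3LYP-D3(BJ)/def2-SVP in the gas phase came out 16.2 kcal/mol too low.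

Do N4-C2 and N4-C3 change together, or one after the other? N4-C2 reaches half of its change at 58% of the stretch of the path in which the bonds change, and N4-C3 reaches half of its change at 78% of that stretch. Turning to the sequence, the blind forecast that N4-C2 would change before N4-C3 along the path holds: along the path N4-C2 changes before N4-C3. The forecast that the path would run in two stages holds: the path runs in two stages through a single transition state, with no minimum between them.

The same two distances at N4 are worth reading once more, toward the close of the stretch. 99% into the stretch of the path in which the bonds change, the electronic energy at B3LYP-D3(BJ)/def2-SVP in the gas phase stands at 26.6 kcal/mol above the minimum at the reactant end of the path; N4-C2 is 1.47 Å long (bond order 0.95), N4-C3 is 2.16 Å long (0.09). The point at 99% of that stretch is not the path's end: its energy stands 22.6 kcal/mol above the minimum at the product end of the path. The calculation gives a reaction energy in electronic energy between the minima at the two ends of the path at B3LYP-D3(BJ)/def2-SVP in the gas phase that comes to 4.0 kcal/mol.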